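In `O=C1CC[N+:7](=[CH2:4])[N-:9]1.CC(=O)N[C:8](C)=[CH2:3]>>CC(=O)N[C@@:8]1(C)[CH2:4][N:7]2CCC(=O)[N:9]2[CH2:3]1`, a carbonyl group sits next to N9 in the ring of the first reactant, and C4 is a methylene end on N7. In the second reactant, C8 carries a methyl group and an acetamido nitrogen, while C3 is a plain methylene end.

The step drawn here, read from left to right, is a 1,3-dipolar cycloaddition of an azomethine imine to an alkene.

Partner A is `[CH2:4]=[N+:7]1CCC(=O)[N-:9]1`, which bears C4, N7 and N9, and partner B is `[CH2:3]=[C:8](C)NC(C)=O`, which bears C3 and C8.

Which bonds change? Two bonds form, C4-C8 and N9-C3. C4-N7 drops to a single bond, and C8-C3 drops to a single bond.

What would one expect from these structures? The forecaster reasoned that C8 would become a quaternary centre and that the conjugation of its nitrogen with the alkene would have to be disrupted, so C4-C8 should stay long at the transition state. It reasoned that the bond from N9 to the plain methylene end should be the more developed of the two. The forecaster judged that both partners should be reactive, and it guessed a figure for the barrier above the complex on that ground.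

How long are the forming bonds at the saddle point? The optimised structure has 2.15 Å for C4-C8 and 2.16 Å for N9-C3 at the transition state. The forecast of 2.40 Å for C4-C8 was 0.25 Å too long. For the bond to nitrogen, the forecast of 2.02 Å for N9-C3 was 0.14 Å too short, which counts as a hit. Those two bonds end up with a C4-C8 distance of 1.55 Å at the product end of the path and an N9-C3 distance of 1.44 Å.

The charges are IAO charges and the bond orders are of Wiberg's kind, in the IAO basis, at B3LYP-D3(BJ)/def2-SVP. How far has the bonding come at the saddle point? The bond order of C4-C8 at the transition state, 0.40, and that of N9-C3, 0.36, are about the same. The two forming bonds have made 39% of their change in bond order on average at the transition state, and the structure shows a synchronicity of 0.93 at the transition state. On the side of the old double bonds, the saddle point has a C4-N7 bond order of 1.35 at the transition state and a C8-C3 bond order of 1.44. Turning to the balance between the forming bonds, the blind forecast that N9-C3 would be further along than C4-C8 at the transition state stays open: the calculation does not settle it.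

Where on the path does this structure lie? The saddle point is early, and the path has a single stage.

Which orbital pair lies closer in energy? The gap from the HOMO of partner A to the LUMO of partner B at B3LYP-D3(BJ)/def2-SVP, 6.0 eV, is larger than the gap from the HOMO of partner B to the LUMO of partner A at B3LYP-D3(BJ)/def2-SVP, 4.4 eV.

How high is the climb, and where does the step end? Energies are given in electronic energy at M06-2X/def2-TZVP//B3LYP-D3(BJ)/def2-SVP in the gas phase and a barrier is counted from the complex of the two partners, unless something else is named. The calculation arrives at a 21.4 kcal/mol barrier in electronic energy above the complex of the two partners at M06-2X/def2-TZVP//B3LYP-D3(BJ)/def2-SVP in the gas phase. The blind forecast of 17.0 kcal/mol for the barrier in electronic energy above the complex of the two partners at M06-2X/def2-TZVP//B3LYP-D3(BJ)/def2-SVP in the gas phase was 4.4 kcal/mol too low. Beyond the saddle point comes a -32.7 kcal/mol reaction energy in electronic energy between the minima at the two ends of the path at M06-2X/def2-TZVP//B3LYP-D3(BJ)/def2-SVP in the gas phase.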